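Start with what is drawn. The reactant `C[CH:6]1[C:4](=O)[C:1](O)=[C:5]1O` is a ring of four carbons. C6 carries a methyl group and one hydrogen. C4 is the carbonyl carbon. C1 and C5 share the ring double bond, and each of them carries a hydroxyl group. In the ring, C6 is joined to C4 on one side and to C5 on the other. The product `C/[CH:6]=[C:5](\O)[C:1](O)=[C:4]=O` is an open chain with a ketene end at C4.

Only one bond is cut. C6-C4 breaks. C6-C5 rises to a double bond, C1-C5 drops to a single bond, and C1-C4 rises to a double bond, while C4 keeps its double bond to oxygen. The reacting atoms at the transition state form a ring of four atoms.

What would one say with only these drawings at hand? The forecaster reasoned that the electrons of the breaking bond would be passed around the ring as the ring opens. It thought that both ends of the breaking bond would stretch and rehybridise at once, so it expected a path in one stage without intermediates. The forecaster assumed that ring relief and the cost of making a ketene would roughly cancel, so it expected a central transition state. For the barrier the forecaster reasoned from the usual height of such ring openings. It thought that the methyl group on C6 and the two hydroxyl groups should trim that height somewhat.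

Now follow the path from the ring toward the chain. Two conventions are needed at this point: the level is B3LYP-D3(BJ)/def2-SVP in the gas phase and the energies are given in electronic energy, unless something else is named; a barrier is counted from the minimum at the reactant end of the path; and bond orders are Wiberg bond orders in the IAO basis.

The thing to watch is the distance between the methyl-bearing carbon and the carbonyl carbon. On the way up, at 25% of the stretch of the path in which the bonds change the electronic energy at B3LYP-D3(BJ)/def2-SVP in the gas phase is 16.9 kcal/mol above the minimum at the reactant end of the path, with C6-C4 at 1.81 Å (bond order 0.73).

Where does the top of the hill lie? In the calculation the transition state comes at 56% of the stretch of the path in which the bonds change. On that position: the blind forecast that the transition state would be central does not hold: judged by how far the bond changes have come, the transition state is late.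

How high is the top? The path itself shows a barrier in electronic energy above the minimum at the reactant end of the path at B3LYP-D3(BJ)/def2-SVP in the gas phase that comes to 25.4 kcal/mol. A single-point check on the same geometries returns a barrier in electronic energy above the minimum at the reactant end of the path at ωB97M-V/def2-TZVP//B3LYP-D3(BJ)/def2-SVP in the gas phase that comes to 29.2 kcal/mol. As for the height, the blind forecast of 28.0 kcal/mol for the barrier in electronic energy above the minimum at the reactant end of the path at B3LYP-D3(BJ)/def2-SVP in the gas phase came out 2.6 kcal/mol too high.

Past the top, look again at the same two carbons, which by now belong to the two ends of the chain. On the far side, at 75% of the stretch of the path in which the bonds change the electronic energy at B3LYP-D3(BJ)/def2-SVP in the gas phase is 22.5 kcal/mol above the minimum at the reactant end of the path, with C6-C4 at 2.45 Å (bond order 0.17).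

What remains is the question of whether anything interrupts this passage from ring to chain. The blind forecast that the path would run in one stage holds: the path has a single stage.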